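What happens at the reacting atoms in `C[C:4](=[O:6])[O:5][C:2](C)(CCNC(=O)c1cc2cc(C#N)ccc2n1Cc1cccc(OC(F)(F)F)c1)[CH3:3]>>C[C:4]([OH:6])=[O:5].C[C:2](CCNC(=O)c1cc2cc(C#N)ccc2n1Cc1cccc(OC(F)(F)F)c1)=[CH2:3]`, and how high is the barrier of this step?

C2 carries O5, the methyl carbon C3, a second methyl group and a two-carbon chain to the amide nitrogen. C3 bears H3. C4 carries a methyl group, O5 and the doubly bonded O6. In kind, the step is a loss of acetic acid from an acetate. As drawn, O6-H3 forms, while O5-C2 and C3-H3 break. C4-O6 becomes a single bond, C4-O5 rises to a double bond, and C2-C3 becomes a double bond.

The forecaster reasoned that tertiary C2 could hold a large share of positive charge as O5 leaves. The forecaster pictured the transition state as a tight ion pair between a carbocation and an acetate. The forecaster expected O5-C2 to run ahead and to be stretched beyond its normal length. The forecaster expected H3 to be roughly shared between C3 and O6, perhaps a little nearer to O6. The forecaster argued that acetate-like oxygen would be a strong base in the gas phase and that the methyl hydrogen would become acidic next to the cationic centre. The amide nitrogen should destabilise the cation slightly and raise the barrier by a small amount. The forecaster judged that the cyano and trifluoromethyl ether groups would be too distant to act through bonds. The forecaster reasoned that charge separation would have no support in the gas phase.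

Behind structures and energies stands the neural network potential OrbMol v2. The potential imitates ωB97M-V in def2-TZVPD. Each electronic energy includes a correction from a small network taught on like steps at the potential's target DFT level. Throughout, the zero is the minimum at the start of the path, with gas-phase electronic energy.

The two bonds that break measure O5-C2 at 1.47 Å at the reactant end and C3-H3 at 1.09 Å at the path's start. The formed bond measures O6-H3 at 0.98 Å at the path's end. The calculation then has lengths of 1.39 Å for O6-H3 and 2.17 Å for O5-C2 and 1.26 Å for C3-H3 in the transition structure. The forecast of 2.30 Å for O5-C2 came out 0.13 Å too long. For the new bond to hydrogen, the forecast of 1.30 Å for O6-H3 turned out 0.09 Å too short.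

To grade these changes, Wiberg bond orders were computed with GFN2-xTB. The three bonds with changing partners carry a bond order of 0.29 for O6-H3 in the transition structure, a bond order of 0.22 for O5-C2 and a bond order of 0.53 for C3-H3. The acetate unit carries a bond order of 1.42 for C4-O6 and a bond order of 1.50 for C4-O5, beside a bond order of 1.36 for C2-C3.

Now the energy of the step. The calculation arrives at a barrier of 44.5 kcal/mol. The blind forecast of 42.0 kcal/mol for the barrier proved 2.5 kcal/mol too low. The step closes with an energy of reaction of 12.0 kcal/mol between the path's two minima, with the products still together as one complex. The barrier comes from a single initial conformer. Zero-point energy is left out of the electronic energies, while a hydrogen moves in this step.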